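Note to self, this step from the top. At the reactant end of the path everything stands as drawn on the left of `COc1cccc[c:3]1[O:8][C:2](SC)=[S:1]>>COc1cccc[c:3]1[S:1][C:2](SC)=[O:8]`.

The step drawn here, read from left to right, is a 1,3 shift of an aryl group from oxygen to sulfur in O-aryl thiono compounds.

Read the left side atom by atom. A benzene ring carries two oxygens on neighbouring ring carbons: one belongs to a methoxy group, the other is O8, which sits on C3. O8 links C3 to C2. C2 has three partners: O8 through a single bond, S1 through a double bond, and a second sulfur that bears a methyl group. That second sulfur with its methyl group looks the same on both sides of the arrow, and so does the methoxy group.

Now the right side, `COc1cccc[c:3]1[S:1][C:2](=[O:8])SC`. C3 carries S1, S1 bridges C3 and C2, and O8 sits on C2 alone, as a carbonyl oxygen.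

Write the changes down one at a time. C3-S1 forms. C3-O8 breaks. O8-C2 rises to a double bond. C2-S1 drops to a single bond. One bond forms and one breaks as drawn, and both of them are at the ring carbon C3. On both sides C2 stays bonded to S1 and O8. S1 and C3 belong to one molecule throughout, joined in the reactant through the chain of C2 and O8.

Conventions for everything below: unless something else is named, an energy here is an electronic energy at B3LYP-D3(BJ)/def2-SVP in the gas phase and a barrier is counted from the minimum at the reactant end of the path. Also, bond orders are Wiberg bond orders in the IAO basis and charges are IAO charges.

The path has a single stage.

How high is the barrier? The climb comes out as a barrier that comes to 41.5 kcal/mol in electronic energy above the minimum at the reactant end of the path at B3LYP-D3(BJ)/def2-SVP in the gas phase. Right beside it stands a barrier that comes to 43.1 kcal/mol in electronic energy above the minimum at the reactant end of the path at ωB97M-V/def2-TZVP//B3LYP-D3(BJ)/def2-SVP in the gas phase.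

Where does the transition state lie along the path? 48% of the stretch of the path in which the bonds change lies before the transition state.

And how far have the two bonds at C3 changed there? At the transition state the two forming and breaking bonds stand, on average, at 53% of their change in bond order; under 40% counts as early and over 60% as late, so it is central; the per cent of the stretch measures something else, the place on the way.

Look at C3-S1 and C3-O8 at the transition state, where 48% of the way along the stretch of the path in which the bonds change, the electronic energy at B3LYP-D3(BJ)/def2-SVP in the gas phase lies 41.5 kcal/mol above the minimum at the reactant end of the path; C3-S1 measures 2.31 Å (bond order 0.52), C3-O8 measures 1.87 Å (0.42).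

Then take C3-S1 and C3-O8 again: 99% of the way along that stretch, the energy lies at 12.8 kcal/mol; C3-S1 measures 1.97 Å (bond order 0.94), C3-O8 measures 2.29 Å (0.03).

Careful here: the point at 99% of that stretch is not the path's end: its energy stands 27.1 kcal/mol above the minimum at the product end of the path. The step comes with a -14.3 kcal/mol reaction energy in electronic energy between the minima at the two ends of the path at B3LYP-D3(BJ)/def2-SVP in the gas phase.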